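`c1ccc([C:5]2=[N:7][C@@H:6](C3CC3)[CH2:3]2)cc1>>c1ccc([C:5](/[N:7]=[CH:6]/C2CC2)=[CH2:3])cc1`

`FC(F)(F)O[C@H:6]1[CH2:3][C:5](c2ccccc2)=[N:7]1>>FC(F)(F)O/[CH:6]=[N:7]/[C:5](c1ccccc1)=[CH2:3]`

As drawn, from left to right, either reaction is a four-electron ring opening of a 1-azetine.

The skeleton is the same in both reactions, and so is the phenyl group on C5. Each starting molecule is a four-membered ring of three carbons and one nitrogen, with one double bond in the ring, between carbon and nitrogen. Going round the ring, C5 carries the phenyl group and is double-bonded to N7; N7 is bonded to C6; C6 is bonded to the methylene carbon C3; and C3 closes the ring back to C5. C6 is the one stereocentre of each starting molecule, and it carries a hydrogen and the varied group.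

The same change takes place in the cyclopropyl member and the trifluoromethoxy member. C3-C6 breaks, and the ring opens. No bond forms between atoms that were apart. C3-C5 rises to a double bond, N7-C6 rises to a double bond, and C5-N7 drops to a single bond.

The one group that is changed sits directly on C6, an end of the bond that breaks. In the cyclopropyl member it is a three-membered carbon ring, joined through one of its carbons. In the trifluoromethoxy member it is joined through its oxygen, and that oxygen carries a carbon with three fluorines. Each product is an open chain of four atoms in a row, C3, C5, N7, C6, with the methylene end at C3 and, at C6, the hydrogen and the varied group.

All barriers here are electronic energies from one level, B3LYP-D3(BJ)/def2-SVP; the two barriers have the same kind of zero: the reactant at its lowest located minimum; both media use one set of geometries, optimised in the gas phase; a gap is called only where it is larger than 1.0 kcal/mol.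

For the cyclopropyl member the barrier in the gas phase is 30.1 kcal/mol, for the trifluoromethoxy member it is 27.1 kcal/mol; the trifluoromethoxy member's is the lower by 3.0 kcal/mol.

The cyclopropyl member comes to a barrier of 30.2 kcal/mol in a conductor-like polarizable continuum model of acetonitrile, the trifluoromethoxy member to one of 28.6 kcal/mol; the trifluoromethoxy member's is the lower by 1.6 kcal/mol.

The cyclopropyl member's barrier moves by +0.1 kcal/mol from the gas phase to the conductor-like model of acetonitrile, the trifluoromethoxy member's by +1.5 kcal/mol; the gap, the trifluoromethoxy member's barrier less the cyclopropyl member's, goes from -3.0 kcal/mol to -1.6 kcal/mol: a move of 1.4 kcal/mol.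

Across 399 counted pairs of 336 reactions in this class, by size, the median move is 0.4 kcal/mol for a barrier and 0.4 kcal/mol for a gap, and eight gaps of ten move by 0.9 kcal/mol or less; where the gap is called in the gas phase, in 266 pairs, the order holds in the conductor-like model of acetonitrile in 248, turns in none and is too close to call in 18; the class's count takes in this pair too.

As for a further pair of this class, the gap in the conductor-like model of acetonitrile is estimated as the gap in the gas phase, plus or minus 0.9 kcal/mol in eight cases of ten; a single barrier moves no further here than a gap: 0.4 kcal/mol in the median against 0.4 kcal/mol; these numbers leave aside how near the continuum model comes to the truth.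

With 1.4 kcal/mol, the move of this pair's gap lies beyond the allowance of 0.9 kcal/mol; the trifluoromethoxy member has the lower barrier in the gas phase and in the conductor-like model of acetonitrile alike: the order holds.

How often such an estimate holds was counted on some computed cases of the class; for further cases it may hold less often.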